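`CO[C:3]1=[CH:10][C@@H:6]2[O:9][C:4](=O)[C@H:11]1[C:7](C)=[CH:1]2`

In the reactant the carbonyl carbon C4 is bonded to C11 and to the oxygen O9, and O9 is bonded in turn to C6. C11 stands next to C3, which bears the methoxy group, and next to C7, which bears the methyl group. C6 carries a hydrogen and is joined to C10 and C1, ends of the two drawn double bonds C3-C10 and C7-C1. The carbocycle has six ring atoms, and the bridge of C4 and O9 links C11 with C6. The reaction as drawn is `CO[C:3]1=[CH:10][C@@H:6]2[O:9][C:4](=O)[C@H:11]1[C:7](C)=[CH:1]2>>CO[c:3]1[cH:10][cH:6][cH:1][c:7](C)[cH:11]1.O=[C:4]=[O:9]`. As drawn, from left to right, this step is a retro-Diels-Alder loss of carbon dioxide from the bicyclic adduct of a 2-pyrone and an alkyne. C11-C4 and C6-O9 break, and the bridge leaves as carbon dioxide. O9-C4 rises to a double bond. C11-C3, C11-C7, C10-C6 and C6-C1 gain double-bond character in the aromatic ring of the product.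

The forecaster reasoned that the formation of this aromatic ring should release energy strongly. The forecaster expected carbon dioxide and its two strong double bonds to push the same way. The reaction should therefore be strongly downhill in electronic energy. The forecaster judged that the developing aromatic character of the ring should lower the barrier. The methoxy group on C3 and the methyl group on C7 should slightly stabilize the partial positive character at the carbon ends of the loosening bonds.

Energies now enter the account. For all that comes next, unless something else is named, an energy here is an electronic energy at ωB97M-V/def2-TZVP on geometries from B3LYP-D3(BJ)/def2-SVP in the gas phase, and a barrier is counted from the reactant at its lowest located minimum. The climb to the saddle point comes out as a 16.7 kcal/mol barrier in electronic energy above the reactant at its lowest located minimum at ωB97M-V/def2-TZVP//B3LYP-D3(BJ)/def2-SVP in the gas phase. The blind forecast of 24.0 kcal/mol for the barrier in electronic energy above the reactant at its lowest located minimum at ωB97M-V/def2-TZVP//B3LYP-D3(BJ)/def2-SVP in the gas phase lies 7.3 kcal/mol over the calculated value.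

The count can also start at another point of the path, which gives a 16.7 kcal/mol barrier in electronic energy above the minimum at the reactant end of the path at ωB97M-V/def2-TZVP//B3LYP-D3(BJ)/def2-SVP in the gas phase.

The same geometries can also be taken to other levels. On the geometries optimised at B3LYP-D3(BJ)/def2-SVP, the saddle point's and those of the minima on both sides, the barrier in electronic energy above the reactant at its lowest located minimum in the gas phase comes to 12.2 kcal/mol at B3LYP-D3(BJ)/def2-SVP, 18.6 kcal/mol at M06-2X/6-31G(d), 15.0 kcal/mol at ωB97X-D/6-311+G(d,p) and 16.7 kcal/mol at ωB97M-V/def2-TZVP. Set against the geometry's own level, going from B3LYP-D3(BJ)/def2-SVP to M06-2X/6-31G(d)//B3LYP-D3(BJ)/def2-SVP, in electronic energy in the gas phase, raises the barrier, counted from the reactant at its lowest located minimum, by 6.4 kcal/mol. The same comparison for the remaining functional reads as follows in one line: going from B3LYP-D3(BJ)/def2-SVP to ωB97X-D/6-311+G(d,p)//B3LYP-D3(BJ)/def2-SVP, in electronic energy in the gas phase, raises the barrier, counted from the reactant at its lowest located minimum, by 2.8 kcal/mol.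

Where the step leads is the last question. The path ends with a reaction energy of -43.7 kcal/mol in electronic energy between the minima at the two ends of the path at ωB97M-V/def2-TZVP//B3LYP-D3(BJ)/def2-SVP in the gas phase. The geometry's own level has a reaction energy of -49.0 kcal/mol in electronic energy between the minima at the two ends of the path at B3LYP-D3(BJ)/def2-SVP in the gas phase. The calculation adds a reaction energy of -40.0 kcal/mol in electronic energy between the separate, relaxed molecules of the two sides at ωB97M-V/def2-TZVP//B3LYP-D3(BJ)/def2-SVP in the gas phase. The blind forecast of -55.0 kcal/mol for the reaction energy in electronic energy between the separate, relaxed molecules of the two sides at ωB97M-V/def2-TZVP//B3LYP-D3(BJ)/def2-SVP in the gas phase lies 15.0 kcal/mol under the calculated value.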